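`O=[S@@:9]1[CH2:3][C:5](F)=[CH:2][CH2:6][O:8]1`

Start with the drawing: a fluorine sits on C5, one end of the ring's carbon-carbon double bond, and C5 carries no hydrogen. Its neighbour C3 is a methylene group bonded to the sulfur S9. The other alkene carbon, C2, bears one hydrogen and connects to a second methylene, C6, which is bonded to the ring oxygen O8. S9 holds O8, C3 and an exocyclic oxygen, and it is a stereocentre as drawn. The whole step: `O=[S@@:9]1[CH2:3][C:5](F)=[CH:2][CH2:6][O:8]1>>O=[S:9]=[O:8].F[C:5](=[CH2:3])[CH:2]=[CH2:6]`. As drawn, from left to right, this step is a retro-hetero-Diels-Alder loss of sulfur dioxide from a sultine to a diene.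

The reactant `O=[S@@:9]1[CH2:3][C:5](F)=[CH:2][CH2:6][O:8]1` is a six-membered ring of S9, C3, C5, C2, C6 and O8, with one carbon-carbon double bond, C5-C2. Two ring bonds break: C3-S9 and C6-O8. The ring opens on both sides of the sulfur-oxygen unit, and S9 departs with O8 and the exocyclic oxygen. O8-S9 rises to a double bond. S9 now bears two doubly bonded oxygens and no carbon, and it is no longer a stereocentre: this fragment is `O=S=O`. On the carbon side, C3-C5 rises to a double bond, C2-C6 rises to a double bond, and C5-C2 drops to a single bond. The result is the open chain `[CH2:6]=[CH:2][C:5](=[CH2:3])F`, with methylene ends at C3 and C6 and the fluorine on C5. No bond forms between atoms that were apart in the reactant. At the saddle point the reacting atoms form a ring of six atoms, and the transition state is endo.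

The geometries come from B3LYP-D3(BJ)/def2-SVP; the barriers, electronic energies in the gas phase, count from the reactant at its lowest located minimum. Between B3LYP-D3(BJ)/def2-SVP and ωB97M-V/def2-TZVP this step's barrier moves by +3.8 kcal/mol: from 19.7 kcal/mol to 23.5 kcal/mol. That move has a median of +5.3 kcal/mol in its class (82 steps computed alike) and runs from +3.5 kcal/mol to +8.0 kcal/mol in eight of ten: this step lies inside that span. For a next step of this class computed alike: add the class's median to the barrier at B3LYP-D3(BJ)/def2-SVP and allow for 2.7 kcal/mol: in eight of ten or more of these steps the sum lay that near the barrier at ωB97M-V/def2-TZVP. This step's own sum, 25.0 kcal/mol, misses its barrier at ωB97M-V/def2-TZVP by 1.5 kcal/mol: within the allowance; with nothing added the two barriers lie 3.8 kcal/mol apart; this step is one of the 82 steps counted.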